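We begin with the frontier orbital energies of the two partners, so you need them in front of you, in this reaction: `[CH2:7]=[NH+:8][CH2-:9].CCOC(=O)[CH:4]=[C:6](C)C>>CCOC(=O)[C@@H:4]1[CH2:7][NH:8][CH2:9][C:6]1(C)C`. Partner A is `[CH2:7]=[NH+:8][CH2-:9]`, which bears C7, N8 and C9, and partner B is `CCOC(=O)[CH:4]=[C:6](C)C`, which bears C4 and C6. The step drawn here, read from left to right, is a 1,3-dipolar cycloaddition of an azomethine ylide to an alkene. One convention before any energy: the level is ωB97M-V/def2-TZVP//B3LYP-D3(BJ)/def2-SVP in the gas phase, the energies are given in enthalpy and a barrier is counted from the separated molecules, unless something else is named.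

What do you find at the frontier? Partner A has the HOMO of partner A at -4.3 eV at B3LYP-D3(BJ)/def2-SVP and the LUMO of partner A at 0.1 eV at B3LYP-D3(BJ)/def2-SVP. Partner B has the HOMO of partner B at -7.1 eV at B3LYP-D3(BJ)/def2-SVP and the LUMO of partner B at -1.1 eV at B3LYP-D3(BJ)/def2-SVP. Which filled orbital faces which empty one across the narrower gap? The gap from the HOMO of partner A to the LUMO of partner B at B3LYP-D3(BJ)/def2-SVP, 3.2 eV, is smaller than the gap from the HOMO of partner B to the LUMO of partner A at B3LYP-D3(BJ)/def2-SVP, 7.2 eV.

Now read the drawing with me. Two bonds form, C7-C4 and C9-C6, and C7-N8 and C4-C6 each drop to a single bond. The product is a five-membered ring with N8 in it. C7 and C9 are both methylene ends. C4 carries the ethoxycarbonyl group and a hydrogen, while C6 carries two methyl groups. So the alkene has two quite different ends. How do the two new bonds stand at the transition state?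

That saddle point is endo, with the ester carbonyl group s-cis to the C4-C6 double bond, and its reacting atoms form a ring of five atoms. C7-C4 at the transition state, 2.70 Å, is longer than C9-C6, 2.44 Å. For comparison, you find C7-C4 at 1.55 Å at the product end of the path and C9-C6 at 1.58 Å. To go beyond lengths, you need one more convention: charges are IAO charges and bond orders are Wiberg bond orders in the IAO basis, at B3LYP-D3(BJ)/def2-SVP. The new bonds show a C7-C4 bond order of 0.14 at the transition state and a C9-C6 bond order of 0.24. On average the two forming bonds stand at 20% of their change in bond order, and this is an early transition state. Along the path C7-C4 lags behind C9-C6. What about the course of the path? The path has a single stage, with a synchronicity of 0.71 at the transition state.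

Which partner hands over electrons on the way? Partner A has given up 0.21 e of charge at the transition state, and partner B has taken up 0.21 e of charge at the transition state. And what does it cost to bend each partner into shape? The electronic distortion energy of partner B at B3LYP-D3(BJ)/def2-SVP in the gas phase, 6.5 kcal/mol, is larger than that of partner A, 4.4 kcal/mol. Between the two bent partners the calculation finds an electronic interaction energy of -18.4 kcal/mol between the two distorted partners at the transition state at B3LYP-D3(BJ)/def2-SVP in the gas phase.

So how high is the step? The calculation gives a barrier that comes to -3.4 kcal/mol in enthalpy above the separated molecules at ωB97M-V/def2-TZVP//B3LYP-D3(BJ)/def2-SVP in the gas phase. Beside it stands a barrier that comes to 3.6 kcal/mol in enthalpy above the complex of the two partners at ωB97M-V/def2-TZVP//B3LYP-D3(BJ)/def2-SVP in the gas phase. The separated molecules first bind to a complex that lies 7.0 kcal/mol below them; the saddle point lies above that complex and below the separated molecules: hence the minus sign. And where does the step end? You arrive at a reaction energy of -65.9 kcal/mol in enthalpy between the separate, relaxed molecules of the two sides at ωB97M-V/def2-TZVP//B3LYP-D3(BJ)/def2-SVP in the gas phase.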